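Bonds to account for in `[CH2:5]=[N+:4]=[N-:8].CN(Cc1ccccc1)[C:6]#[N:2]>>CN(Cc1ccccc1)[C:6]1=[N:2][N:8]=[N:4][CH2:5]1`: C5-C6 and N8-N2 form, and no bond breaks outright. The step drawn here, read from left to right, is a 1,3-dipolar cycloaddition of a diazo compound to a nitrile.

Left side, atom by atom. The diazo compound is diazomethane, a chain of three atoms: C5, N4, N8. C5 carries two hydrogens and nothing else. N4 is the middle atom, drawn with the formal plus charge. N8 is the terminal nitrogen, drawn with the formal minus charge, and it bears no substituent.

The other molecule is a cyano group on an amine nitrogen. C6 is the cyano carbon, N2 is the cyano nitrogen, and C6-N2 is drawn as a triple bond. N2 is terminal and bears nothing. C6 bears the amine nitrogen, which is unlabelled and stands outside the list of changing bonds. That nitrogen carries a methyl group and a benzyl group, and the benzyl methylene links it to a phenyl ring.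

Now match the ends. C5 goes to C6 and N8 goes to N2: the two termini of the diazo chain close onto the two atoms of the triple bond. At the saddle point the reacting atoms form a ring of five atoms.

Right side. The product ring reads C6, N2, N8, N4, C5 and back to C6. C6-N2 drops to a double bond. C5-N4 drops to a single bond. N4-N8 is drawn double on the left and on the right. The formal charges on N4 and N8 are gone in the product. No hydrogen moves: C5 keeps its two hydrogens and is now a ring methylene between N4 and C6. C6 keeps the amine nitrogen with its methyl and benzyl groups. N2, N8 and N4 carry no substituents.

Where on the path does the saddle point of this step lie, and where does the step stand in its class?

A bond's progress is the share made of its change in Wiberg bond order from end to end of the path; the energies, electronic, in the gas phase, at B3LYP-D3(BJ)/def2-SVP, count from the complex of the two partners. 24.2 kcal/mol is the barrier, -18.3 kcal/mol the reaction energy. At the saddle point C5-C6 measures 2.09 Å (bond order 0.38) and N8-N2 measures 2.33 Å (bond order 0.25). The 53 steps of its class, computed alike, have a median of 33% for how far the two forming bonds have come at the saddle point, and eight of ten lie between 28% and 37%; here it is 30% on the mean: this step lies inside that span. These steps split at their median reaction energy, -10.0 kcal/mol: the more downhill half has its saddle points at a median of 31%, the other half at 36%: in this class the bonds have come less far at the saddle points of the more downhill steps; this step is of the more downhill half. Over 154 classes computed alike the classes' saddle points lie at a median of 26% in the most downhill third of the classes, by their median reaction energies (-108.0 kcal/mol to -35.0 kcal/mol), of 39% in the middle third and of 51% in the third at the uphill end (-10.0 kcal/mol to +38.3 kcal/mol); this step's class, at -10.0 kcal/mol, stands in the last third; for related steps textbooks know this direction, the more downhill the earlier the saddle point, as the Hammond postulate. Over the steps of this step's class the bond in C5-C6's place is the further along at the saddle point in 55 of every 100, the one in N8-N2's place in 0; in 45 the two are level or no call can be made; for this step no call can be made. In this step's class the bonds have come within 5 points of the class's median in eight of ten or more of the steps: so much to allow for on a next step of the class; less far the more downhill that next step is.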